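`C/[N+:4]([CH2-:7])=[CH:3]/c1ccc(F)cc1.FC(F)(F)[CH:2]=[CH2:9]>>C[N:4]1[CH2:7][CH2:9][C@H:2](C(F)(F)F)[C@H:3]1c1ccc(F)cc1`

`C/[N+:4]([CH2-:7])=[CH:3]/[C:6](C)=O.FC(F)(F)[CH:2]=[CH2:9]>>C[N:4]1[CH2:7][CH2:9][C@H:2](C(F)(F)F)[C@H:3]1[C:6](C)=O`

Taken from left to right as drawn, the one reaction is a 1,3-dipolar cycloaddition of an azomethine ylide to an alkene and so is the other.

One group is swapped between the two drawings: the 4-fluorophenyl member has a 4-fluorophenyl ring on C3, and the acetyl member has an acetyl group there, tied to C3 through its carbonyl carbon C6. On the left-hand side of each reaction stand two molecules. One is the azomethine ylide: N4 carries a methyl group and a formal positive charge, a double bond joins N4 to C3, and the methylene end C7 carries a formal negative charge. The other is the alkene, with a double bond between C2 and C9, a trifluoromethyl group on C2 and two hydrogens on C9. On the right-hand side of each reaction stands one molecule, with a ring of five atoms: N4, C7, C9, C2 and C3. Two bonds form: C3-C2 and C7-C9. The double bond drawn between C3 and N4 is a single bond on the right-hand side, and C2-C9 drops to a single bond. The formal charges on N4 and C7 are gone. The changed group sits directly on C3, an atom whose bonds change, on both sides of each reaction: on the left it is attached to the carbon of the carbon-nitrogen double bond, and on the right to the ring carbon between N4 and C2. In the 4-fluorophenyl member the fluorine stands on the ring carbon opposite the one bonded to C3.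

Neither the level nor the medium changes: each number is a reaction energy at B3LYP-D3(BJ)/def2-SVP in the gas phase; one definition serves both members: right-hand side less left-hand side, taken between the separate, relaxed molecules of the two sides; two reaction energies within 1.0 kcal/mol of each other are too close to call; otherwise the more negative one is named as the lower; the four numbers rest on the structures optimised at B3LYP-D3(BJ)/def2-SVP, on which the harmonic frequencies are computed at the same level; free energy is meant at 298.15 K, with each molecule as an ideal gas at 1 atm; two molecules end as one in both reactions: translation and rotation are given up for vibration, a loss of entropy that the free energy counts and the electronic energy does not.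

In electronic energy the reaction energy of the 4-fluorophenyl member is -70.4 kcal/mol and that of the acetyl member -54.6 kcal/mol: a difference of 15.8 kcal/mol, and the 4-fluorophenyl member lies lower.

For the reaction energy in free energy the calculation returns -51.3 kcal/mol for the 4-fluorophenyl member and -36.4 kcal/mol for the acetyl member: a difference of 14.9 kcal/mol, and the 4-fluorophenyl member lies lower.

Subtracting the 4-fluorophenyl member's reaction energy from the acetyl member's gives the energy of a formal exchange: the acetyl member's reaction forwards, the 4-fluorophenyl member's backwards.

From electronic energy to free energy, +19.1 kcal/mol is the shift of the 4-fluorophenyl member's reaction energy and +18.2 kcal/mol that of the acetyl member's; the difference between the two changes by 0.9 kcal/mol, from +15.8 kcal/mol to +14.9 kcal/mol.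

In this class, where 381 pairs of 354 reactions are counted, a pair's difference changes by a median of 0.5 kcal/mol, against 18.6 kcal/mol for a reaction energy alone, both as sizes; in eight pairs out of ten the change is 1.0 kcal/mol or less; of 298 pairs with a lower member in electronic energy, that member is still the lower in free energy in 278, the other one in none, and the call is too close in 20; this pair was itself counted.

Looking ahead to the next pair of this class, take the difference as it stands in electronic energy and use that value in free energy: eight pairs out of ten stay within 1.0 kcal/mol; in 278 of the 298 ranked pairs the lower member stays the same; for a single reaction energy the median shift is 18.6 kcal/mol, two times the difference's 0.5 kcal/mol or more; the 1.0 kcal/mol reflects how the differences scatter, not how accurate the harmonic treatment is.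

Held against that rule, this pair's difference changes by 0.9 kcal/mol, within the rule's 1.0 kcal/mol; in electronic energy as in free energy, the lower reaction energy belongs to the 4-fluorophenyl member.

How often such an estimate holds was counted on some computed cases of the class; for further cases it may hold less often.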